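What has to happen to the bonds in `CC(=O)[N-:4][N+:5](C)=[CH2:9].COC[C:3]#[CH:1]>>COC[C:3]1=[CH:1][CH2:9][N:5](C)[N:4]1C(C)=O`, and how far along its path does the saddle point of this step lie?

Start with the bonds that have to be made: C9-C1 forms and N4-C3 forms. Two other bonds change order and stay in place: C9-N5 drops to a single bond, and C1-C3 drops to a double bond. Nothing in the drawing breaks outright, and every labelled atom is still there in the product `COC[C:3]1=[CH:1][CH2:9][N:5](C)[N:4]1C(C)=O`. The two partners are `CC(=O)[N-:4][N+:5](C)=[CH2:9]` and `COC[C:3]#[CH:1]`.

As drawn, from left to right, this step is a 1,3-dipolar cycloaddition of an azomethine imine to an alkyne.

Take the partner with the three-atom chain, C9, N5 and N4. C9 is a methylene end carrying two hydrogens, joined by a double bond to N5. N5 has the formal positive charge and bears a methyl group. N4 has the formal negative charge and bears an acetyl group, attached through its carbonyl carbon.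

Now the alkyne. C1 is the terminal carbon and bears one hydrogen. C3 is the inner carbon and bears a methoxymethyl group: a methylene carbon next to C3, then an ether oxygen, then a methyl group.

Read outward from the reacting atoms: next to N4 stands a carbonyl carbon, next to N5 a methyl carbon, and next to C3 a methylene carbon that carries the oxygen. C9 and C1 carry hydrogen as their sole substituent. The pairing in the drawing is this: C9 bonds to C1, the carbon with the hydrogen, and N4 bonds to C3, the carbon with the methoxymethyl group.

Follow the atoms round the product. The ring has five members: N4, N5, C9, C1 and C3, with C3 joined back to N4. The nitrogen-nitrogen bond is drawn single on both sides. C9 is now a methylene group lying between N5 and C1. The double bond of the ring lies between C1 and C3, with one hydrogen on C1 and the methoxymethyl group on C3. N5 keeps its methyl group, N4 keeps its acetyl group, and both formal charges are gone: the product is drawn neutral. Each of the two new bonds links one end of the three-atom chain to one carbon of the alkyne.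

At B3LYP-D3(BJ)/def2-SVP in the gas phase: electronic energies, counted from the complex of the two partners; a bond's progress is the share made of its change in Wiberg bond order between the path's two ends. The step has a barrier of 9.2 kcal/mol and a reaction energy of -56.8 kcal/mol. The saddle point has C9-C1 at 2.16 Å (bond order 0.33) and N4-C3 at 2.42 Å (bond order 0.21). At the saddle point the two forming bonds have come 26% of their way on the mean; its class, 57 steps computed alike, has a median of 24%, with eight of ten from 23% to 26%: this step lies at the upper edge of that span. These steps split at their median reaction energy, -58.7 kcal/mol: the more downhill half has its saddle points at a median of 24%, the other half at 25%: in this class the two halves do not part clearly; this step is of the less downhill half. Beside two other classes computed alike, from the most downhill on, each with its median reaction energy and the median of how far the bonds have come at its saddle points: this step's class, 57 steps: -58.7 kcal/mol, 24%; a hetero-Diels-Alder reaction of a diene with a heterodienophile, 614 steps: -15.4 kcal/mol, 43%; a [1,5]-sigmatropic shift of a silyl group around a cyclopentadiene ring, 152 steps: +1.4 kcal/mol, 51%.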